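What sits on the reacting atoms in `c1cc(C(c2ccoc2)=[S:2])co1.C[C:6](=[O:9])[O:5][OH:4]>>c1cc(C(c2ccoc2)=[S:2]=[O:4])co1.C[C:6]([OH:9])=[O:5]`? The sulfur S2 is joined by a double bond to a carbon that carries two furan rings, and S2 carries nothing else. In the peracid, O4 is bonded to H4 and to O5, and O5 is bonded to C6, the carbon that also holds the methyl group and the doubly bonded O9. Which bonds have to change can be read from the two sides. S2-O4 forms, O4-O5 breaks, O4-H4 breaks and H4-O9 forms. O5-C6 rises to a double bond, and C6-O9 drops to a single bond. The step drawn here, read from left to right, is an oxidation of a thiocarbonyl compound at sulfur to a sulfine (a thiocarbonyl oxide) by a peracid.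

A sceptic wants the ground of any barrier named. The saddle point and the minima on both sides were optimised at B3LYP-D3(BJ)/def2-SVP, and every other level here is a single point on those geometries. Two things are open. How high is the barrier on the geometry's own level? And how far does that number differ on each other level? Barriers are counted from the separated molecules; unless something else is named they are given in electronic energy, in the gas phase, at B3LYP-D3(BJ)/def2-SVP.

Keep the basis set and change the functional: what becomes of the barrier? Going from B3LYP-D3(BJ)/def2-SVP to B3LYP/def2-SVP//B3LYP-D3(BJ)/def2-SVP, in electronic energy in the gas phase, raises the barrier, counted from the separated molecules, by 4.5 kcal/mol. And with a further functional on that basis set? Going from B3LYP-D3(BJ)/def2-SVP to ωB97X-D/def2-SVP//B3LYP-D3(BJ)/def2-SVP, in electronic energy in the gas phase, raises the barrier, counted from the separated molecules, by 10.9 kcal/mol. And with the functional kept and another basis set in its place? Going from B3LYP-D3(BJ)/def2-SVP to B3LYP-D3(BJ)/6-31G(d)//B3LYP-D3(BJ)/def2-SVP, in electronic energy in the gas phase, moves the barrier, counted from the separated molecules, by 0.6 kcal/mol, which counts as about the same.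

A shift is a difference, and a careful reader also asks for the barriers themselves. The starting point is a barrier in electronic energy above the separated molecules at B3LYP-D3(BJ)/def2-SVP in the gas phase that comes to 4.7 kcal/mol. Taking the levels in the same order, the calculation next arrives at a barrier in electronic energy above the separated molecules at B3LYP/def2-SVP//B3LYP-D3(BJ)/def2-SVP in the gas phase that comes to 9.2 kcal/mol. Then comes a barrier in electronic energy above the separated molecules at ωB97X-D/def2-SVP//B3LYP-D3(BJ)/def2-SVP in the gas phase that comes to 15.6 kcal/mol. The remaining single point brings a barrier in electronic energy above the separated molecules at B3LYP-D3(BJ)/6-31G(d)//B3LYP-D3(BJ)/def2-SVP in the gas phase that comes to 4.1 kcal/mol.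

One question remains: what lies between the two sides of the step, each molecule relaxed and apart? The reference figure is a reaction energy in electronic energy between the separate, relaxed molecules of the two sides at B3LYP-D3(BJ)/def2-SVP in the gas phase that comes to -39.9 kcal/mol. Beside it stands a reaction energy in electronic energy between the separate, relaxed molecules of the two sides at B3LYP/def2-SVP//B3LYP-D3(BJ)/def2-SVP in the gas phase that comes to -39.3 kcal/mol. Then comes a reaction energy in electronic energy between the separate, relaxed molecules of the two sides at ωB97X-D/def2-SVP//B3LYP-D3(BJ)/def2-SVP in the gas phase that comes to -39.8 kcal/mol. The remaining single point brings a reaction energy in electronic energy between the separate, relaxed molecules of the two sides at B3LYP-D3(BJ)/6-31G(d)//B3LYP-D3(BJ)/def2-SVP in the gas phase that comes to -37.9 kcal/mol. Outside that comparison, for steps of this kind the more reliable ωB97M-V/def2-TZVP puts the reaction energy about 12 kcal/mol lower than ωB97X-D/def2-SVP does, which would make it about -52 kcal/mol for this step. ωB97M-V/def2-TZVP also gives this step a barrier of 17.1 kcal/mol, though it may overshoot there.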